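`Fc1c(F)c(F)c([C:9]2=[CH:4][C@@H:1]([B:7]3OCCO3)[CH:2]=[CH:6]2)c(F)c1F`

Start with what sits on the ring. It is a five-membered carbon ring. C1 is its one saturated carbon: it bears a hydrogen and the boron B7, and B7 sits in a five-membered ring of its own with two oxygens and two carbons. The neighbours of C1 are C2 and C4, each a ring carbon with one hydrogen. C4 is double-bonded to C9, C2 is double-bonded to C6, and C9 carries the pentafluorophenyl group. The reaction as drawn is `Fc1c(F)c(F)c([C:9]2=[CH:4][C@@H:1]([B:7]3OCCO3)[CH:2]=[CH:6]2)c(F)c1F>>Fc1c(F)c(F)c([C:9]2=[CH:6][C@H:2]([B:7]3OCCO3)[CH:1]=[CH:4]2)c(F)c1F`.

Reading from left to right, B7-C1 breaks and B7-C2 forms. C1-C4 rises to a double bond, and so does C6-C9. C2-C6 drops to a single bond, and so does C9-C4.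

As drawn, from left to right, this step is a [1,5]-sigmatropic shift of a boryl group around a cyclopentadiene ring. The two sides of this step are mirror images of one molecule, which a drawing without stereo marks does not show: the step is degenerate.

The forecaster reasoned that boron would be a very good migrating group because its empty p orbital could accept electron density from the diene. The forecaster reasoned that the oxygens on boron would lower its Lewis acidity and raise the barrier against a bare dialkylboryl group. The forecaster argued that the pentafluorophenyl group would withdraw density from the ring and slightly disfavour donation into boron. The forecaster concluded that the barrier should sit a bit above that of a plain borylcyclopentadiene. The forecaster reasoned that the constitution would stay the same across the step. It reasoned that the product would be the mirror-related isomer of the reactant, and that the step should be thermoneutral.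

Now for the height of the climb: here the level is ωB97M-V/def2-TZVP//B3LYP-D3(BJ)/def2-SVP in the gas phase, energies are told in electronic energy and a barrier is measured from the reactant at its lowest located minimum, save where something else is named. The calculation finds a 13.1 kcal/mol barrier at ωB97M-V/def2-TZVP//B3LYP-D3(BJ)/def2-SVP in the gas phase, in electronic energy, above the reactant at its lowest located minimum. On that barrier, the blind forecast of 15.0 kcal/mol for the barrier in electronic energy above the reactant at its lowest located minimum at ωB97M-V/def2-TZVP//B3LYP-D3(BJ)/def2-SVP in the gas phase was 1.9 kcal/mol too high, which counts as a hit.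

A second starting point for the count gives a 13.1 kcal/mol barrier at ωB97M-V/def2-TZVP//B3LYP-D3(BJ)/def2-SVP in the gas phase, in electronic energy, above the minimum at the reactant end of the path.

Turning to other levels, keeping the structures of the saddle point and of the minima on both sides as B3LYP-D3(BJ)/def2-SVP gave them, the barrier in electronic energy above the reactant at its lowest located minimum in the gas phase is 13.0 kcal/mol at B3LYP-D3(BJ)/def2-SVP, 11.0 kcal/mol at PBE0-D3(BJ)/def2-TZVP, 13.9 kcal/mol at ωB97X-D/6-311+G(d,p), 13.7 kcal/mol at ωB97X-D/def2-TZVP and 13.1 kcal/mol at ωB97M-V/def2-TZVP. Reading along that line, from B3LYP-D3(BJ)/def2-SVP to PBE0-D3(BJ)/def2-TZVP//B3LYP-D3(BJ)/def2-SVP the barrier, counted from the reactant at its lowest located minimum, falls by 2.0 kcal/mol; both barriers are in electronic energy in the gas phase. Next along it, from B3LYP-D3(BJ)/def2-SVP to ωB97X-D/6-311+G(d,p)//B3LYP-D3(BJ)/def2-SVP the barrier, counted from the reactant at its lowest located minimum, moves by 0.9 kcal/mol: the two values count as about the same; both barriers are in electronic energy in the gas phase. The remaining comparison is that from B3LYP-D3(BJ)/def2-SVP to ωB97X-D/def2-TZVP//B3LYP-D3(BJ)/def2-SVP the barrier, counted from the reactant at its lowest located minimum, moves by 0.7 kcal/mol: the two values count as about the same; both barriers are in electronic energy in the gas phase.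

That leaves where the step leads. The step comes with a reaction energy of 0.0 kcal/mol at ωB97M-V/def2-TZVP//B3LYP-D3(BJ)/def2-SVP in the gas phase, in electronic energy, between the reactant and the product, each at its lowest located minimum. The blind forecast of 0.0 kcal/mol for the reaction energy in electronic energy between the reactant and the product, each at its lowest located minimum at ωB97M-V/def2-TZVP//B3LYP-D3(BJ)/def2-SVP in the gas phase was exactly right, which counts as a hit. The path itself shows a reaction energy of 0.1 kcal/mol at ωB97M-V/def2-TZVP//B3LYP-D3(BJ)/def2-SVP in the gas phase, in electronic energy, between the minima at the two ends of the path. The geometry's own level gives a reaction energy of -0.1 kcal/mol at B3LYP-D3(BJ)/def2-SVP in the gas phase, in electronic energy, between the minima at the two ends of the path.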